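`CC(C)[C@@H:1]1[C:7](=O)[CH:2]=[C:4]1C(F)(F)F`

An isopropyl group and one hydrogen sit on C1, a carbonyl oxygen on C7, one hydrogen on C2 and a trifluoromethyl group on C4 in `CC(C)[C@@H:1]1[C:7](=O)[CH:2]=[C:4]1C(F)(F)F>>CC(C)/[CH:1]=[C:4](\C(F)(F)F)[CH:2]=[C:7]=O`. As drawn, from left to right, this step is an electrocyclic ring opening of a cyclobutenone to a vinylketene. The reactant is a four-membered ring of carbon atoms, running C1, C7, C2, C4, with C4 joined back to C1. C7 is the ketone carbon of the ring, and it stands between C1 and C2. C2 and C4 are the two alkene carbons, linked by the ring's double bond. C1 is the saturated ring carbon and the one stereocentre of the molecule, its four neighbours being the isopropyl group, hydrogen, C7 and C4. The two substituents stand on adjacent ring atoms: the isopropyl group on C1 and the trifluoromethyl group on C4, and these two carbons are directly bonded. The carbonyl group has C1 on one side and the alkene carbon C2 on the other. Every one of the four ring bonds changes in this step. C7-C1 breaks, and it is the one bond lost; no bond forms between new partners. C7-C2 rises to a double bond, C4-C1 rises to a double bond, and C2-C4 drops to a single bond. The product is an open chain. C7 now bears two double bonds, one to oxygen and one to C2, and this is the ketene end of the chain. C1 is no longer a stereocentre: it bears the isopropyl group and one hydrogen, and its new double bond runs to C4, the carbon with the trifluoromethyl group. In this class one molecule passes through the saddle point; level, geometries and harmonic frequencies: B3LYP-D3(BJ)/def2-SVP; an ideal gas, 298.15 K, 1 atm; barriers count from the reactant at its lowest located minimum. From electronic to Gibbs free energy a barrier adds three changes: zero-point energy, thermal enthalpy, and entropy times minus the temperature. This reaction's barrier: 25.9 kcal/mol in electronic energy, 23.7 kcal/mol in free energy; the correction is -2.2 kcal/mol. By itself the entropy term is -0.4 kcal/mol: on one molecule's way to the saddle point, translation and nearly all rotation stay as they were. Over 606 counted reactions of the class: a median of -1.8 kcal/mol, -2.4 kcal/mol to -1.3 kcal/mol for four in five; here it lies inside that range. A margin of 0.6 kcal/mol around the electronic barrier less 1.8 kcal/mol took in at least four in five of these reactions: keep it for a further reaction. What the median correction gives here, 24.1 kcal/mol, misses the computed 23.7 kcal/mol by 0.4 kcal/mol: inside the margin.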